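I start with the bonds of `Brc1ccc(-c2cc[c:4]([N:8]=[N+:1]=[N-:6])[n:9]c2)cc1>>Brc1ccc(-c2cc[c:4]3[n:8][n:1][n:6][n:9]3c2)cc1`. N9-N6 is the one new bond, and none breaks. N6 is the end nitrogen of the azide group on C4, and N9 is the ring nitrogen next to C4. C4-N8 gains double-bond character. N1-N6, drawn double in the azide group, stays in place and ends up inside a ring. The plus on N1 and the minus on N6 are gone as drawn. In the product, C4, N8, N1, N6 and N9 make a five-membered ring, fused to the old six-membered ring through C4 and N9. The bromophenyl group holds none of the labelled atoms.

As drawn, from left to right, this step is an azide-tetrazole ring closure.

I keep one set of geometries. The saddle point and the minima on both sides were optimised at B3LYP-D3(BJ)/def2-SVP, and every other level is a single point on those structures. Now the open questions. How high is the saddle point at each level? Where does the product lie against the reactant at each level?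

I need a scale first. Unless something else is named, an energy here is an electronic energy at B3LYP-D3(BJ)/def2-SVP in the gas phase, and a barrier is counted from the reactant at its lowest located minimum. For the climb to the saddle point, the calculation finds a barrier in electronic energy above the reactant at its lowest located minimum at B3LYP-D3(BJ)/def2-SVP in the gas phase that comes to 20.8 kcal/mol. I keep the basis set and swap the functional. That single point gives a barrier in electronic energy above the reactant at its lowest located minimum at PBE0-D3(BJ)/def2-SVP//B3LYP-D3(BJ)/def2-SVP in the gas phase that comes to 21.0 kcal/mol. Now I change the functional and the basis set. The last single point brings a barrier in electronic energy above the reactant at its lowest located minimum at ωB97M-V/def2-TZVP//B3LYP-D3(BJ)/def2-SVP in the gas phase that comes to 20.2 kcal/mol.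

Now the product side, in the same order. I begin with a 1.9 kcal/mol reaction energy in electronic energy between the separate, relaxed molecules of the two sides at B3LYP-D3(BJ)/def2-SVP in the gas phase. Next I have a -2.4 kcal/mol reaction energy in electronic energy between the separate, relaxed molecules of the two sides at PBE0-D3(BJ)/def2-SVP//B3LYP-D3(BJ)/def2-SVP in the gas phase. Then comes a -4.0 kcal/mol reaction energy in electronic energy between the separate, relaxed molecules of the two sides at ωB97M-V/def2-TZVP//B3LYP-D3(BJ)/def2-SVP in the gas phase.

I go back to the barrier and take each shift in turn, keeping the same order of levels. Set against B3LYP-D3(BJ)/def2-SVP, PBE0-D3(BJ)/def2-SVP//B3LYP-D3(BJ)/def2-SVP moves the barrier, counted from the reactant at its lowest located minimum, by 0.2 kcal/mol, which counts as about the same, both in electronic energy in the gas phase. And for the remaining level, set against B3LYP-D3(BJ)/def2-SVP, ωB97M-V/def2-TZVP//B3LYP-D3(BJ)/def2-SVP moves the barrier, counted from the reactant at its lowest located minimum, by 0.5 kcal/mol, which counts as about the same, both in electronic energy in the gas phase.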